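At the reactant end of the path lie the two partners of the step, drawn here with labels on the reacting atoms: `CC[C:2]#[N+:8][N-:3]c1ccccc1.C[C:4]#[CH:7]>>CC[c:2]1[n:8][n:3](-c2ccccc2)[c:4](C)[cH:7]1`. The step drawn here, read from left to right, is a 1,3-dipolar cycloaddition of a nitrile imine to an alkyne. The nitrile imine `CC[C:2]#[N+:8][N-:3]c1ccccc1` is a chain of three atoms, C2, N8 and N3. C2 bears an ethyl group and is joined to N8 by a triple bond; N8 carries the formal positive charge; N3 carries the formal negative charge and bears a phenyl group. The alkyne `C[C:4]#[CH:7]` has a triple bond between C4 and C7; C4 bears a methyl group and C7 bears a hydrogen atom. Two bonds must form to connect these partners: C2-C7 joins the carbon end of the chain to the terminal alkyne carbon, and N3-C4 joins the nitrogen end of the chain to the alkyne carbon with the methyl group. The product `CC[c:2]1[n:8][n:3](-c2ccccc2)[c:4](C)[cH:7]1` contains a five-membered ring with two adjacent nitrogen atoms. In that ring N8 stands between C2 and N3, and C7 stands between C2 and C4; the methyl group on C4 sits next to the phenyl group on N3, and C7 keeps its hydrogen atom. C2-N8 and C7-C4, each drawn as a triple bond among the reactants, are ring bonds in the product.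

For the path itself, energies are given in electronic energy at B3LYP-D3(BJ)/def2-SVP in the gas phase and a barrier is counted from the complex of the two partners, unless something else is named. Bond orders are Wiberg bond orders in the IAO basis. Where does the transition state lie? 17% of the stretch of the path in which the bonds change lies before the transition state. Early or late is judged here by the bond orders: on average the two forming bonds have come 14% of their way at the transition state (early under 40%, late over 60%), which makes it early; the place on the way, in per cent of the stretch, is a second measure. The atoms to look at on the climb are C2 with C7 and N3 with C4: at 17% of the stretch of the path in which the bonds change, the electronic energy at B3LYP-D3(BJ)/def2-SVP in the gas phase is 8.9 kcal/mol above the complex of the two partners, with C2-C7 at 2.27 Å (bond order 0.23), N3-C4 at 2.62 Å (0.14). How high is the barrier? The step has a barrier of 8.9 kcal/mol in electronic energy above the complex of the two partners at B3LYP-D3(BJ)/def2-SVP in the gas phase. Beside it stands a barrier of 11.7 kcal/mol in electronic energy above the complex of the two partners at ωB97M-V/def2-TZVP//B3LYP-D3(BJ)/def2-SVP in the gas phase.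

Do C2-C7 and N3-C4 change together or one after the other? Along the path N3-C4 lags behind C2-C7. C2-C7 reaches half of its change at 38% of the stretch of the path in which the bonds change, and N3-C4 reaches half of its change at 59% of that stretch. The path runs in one stage. Then the atoms to look at are C2 with C7 and N3 with C4: at 76% of the stretch of the path in which the bonds change, the electronic energy at B3LYP-D3(BJ)/def2-SVP in the gas phase is 52.2 kcal/mol below the complex of the two partners, with C2-C7 at 1.50 Å (bond order 1.10), N3-C4 at 1.84 Å (0.83). The path goes on beyond the point at 76% of that stretch: the energy there is still 46.7 kcal/mol above the minimum at the product end of the path. The calculation finds a -98.9 kcal/mol reaction energy in electronic energy between the minima at the two ends of the path at B3LYP-D3(BJ)/def2-SVP in the gas phase.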